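`c1cc(/[C:9](=[CH:5]/[CH:3]=[CH2:1])[CH:4]=[CH2:8])ccn1`

Which bonds among C1, C3, C4, C5, C8 and C9 have to be made and broken in `c1cc(/[C:9](=[CH:5]/[CH:3]=[CH2:1])[CH:4]=[CH2:8])ccn1>>c1cc([C:9]2=[CH:4][CH2:8][CH2:1][CH:3]=[CH:5]2)ccn1`?

The step drawn here, read from left to right, is a 6 pi electrocyclic ring closure.

One bond has to be made, C1-C8, and it joins the two methylene ends of the open chain. Nothing has to be broken outright: the atoms that are bonded in the reactant stay bonded, and five other bonds change their order. Take the chain slowly, from one methylene end to the other: C8, C4, C9, C5, C3, C1. The drawn double bonds are C4-C8, C5-C9 and C1-C3, and the two links between them, C9-C4 and C3-C5, are drawn single. Now the changes. C1-C3 drops to a single bond, C4-C8 drops to a single bond, and C5-C9 drops to a single bond. C3-C5 rises to a double bond, and C9-C4 rises to a double bond.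

What sits at these atoms? C9 carries the pyridine ring, joined through the ring carbon opposite the nitrogen. C3, C4 and C5 each carry one hydrogen, and C1 and C8 each carry two. Across C5-C9 the drawing places C3 and C4 on the same side, with the pyridine ring on the other.

What is new in the product is a ring of six carbons, closed by C1-C8, with two neighbouring saturated methylene carbons in it. C9 now bears the pyridine ring as a member of this new ring, and the pyridine ring itself is drawn unchanged.

Counted from the reactant at its lowest located minimum: electronic energies, gas phase, geometries from B3LYP-D3(BJ)/def2-SVP throughout. This step's barrier is 30.0 kcal/mol at M06-2X/def2-TZVP and 30.0 kcal/mol at ωB97M-V/def2-TZVP: it moves by 0.0 kcal/mol. Among the 171 steps of its class computed alike the median move is -0.4 kcal/mol; between -1.0 kcal/mol and +0.2 kcal/mol lie eight of ten: this step lies inside that span. A small median move, -0.4 kcal/mol: what counts on a next step of this class computed alike is the allowance, 0.6 kcal/mol around the barrier at M06-2X/def2-TZVP with the median added: it held in eight of ten or more of these steps. For this step too the sum came within the allowance: 29.6 kcal/mol, 0.4 kcal/mol from its barrier at ωB97M-V/def2-TZVP; with nothing added the two barriers lie 0.0 kcal/mol apart; this step is itself among the 171 steps counted.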